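Which groups sit at the reacting atoms? The step as drawn is `O=CC[C@:3]1(F)[N:2]=[N:7]1>>O=CC[C:3]F.[N:2]#[N:7]`. C3 bears a fluorine atom and, through a methylene group, an aldehyde group. N2 and N7 bear no substituent; each is bonded to C3 and to the other nitrogen, in a three-membered ring.

The step drawn here, read from left to right, is a loss of dinitrogen from a diazirine to a carbene.

What stands on each side? On the left there is one molecule, the diazirine `O=CC[C@:3]1(F)[N:2]=[N:7]1`, whose ring carbon is C3. On the right there are two: the carbene `O=CC[C:3]F` and dinitrogen `[N:2]#[N:7]`.

Which bonds are gone? C3-N2 breaks and C3-N7 breaks, in the same step, and the ring opens with them. C3 has two bonds in the carbene, and it carries no hydrogen on either side.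

Which bonds are new? No new bond joins atoms that were apart on the left. The link N2-N7 is a double bond on the left and a triple bond on the right.

A reaction energy here is the product side's energy less the reactant side's, taken between the separate, relaxed molecules of the two sides; a single level serves throughout, B3LYP-D3(BJ)/def2-SVP in the gas phase, for geometries and harmonic frequencies too; in this class one molecule becomes two; each species counts as an ideal gas at 1 atm, 298.15 K. For this step the calculation gives a reaction energy of 13.8 kcal/mol in electronic energy and of -0.4 kcal/mol in free energy: its correction is -14.2 kcal/mol. By itself the entropy term is -11.4 kcal/mol: each of the two products has translation and rotation of its own, where the one reactant had a single share; the remaining -2.8 kcal/mol of the correction comes from zero-point energy and thermal enthalpy. Class aside, over 8,144 computed steps in which one molecule becomes two, none larger than 24 non-hydrogen atoms, the median of the corrections is -15.1 kcal/mol and four in five fall between -17.1 kcal/mol and -13.3 kcal/mol; a step of an unknown class can go by this: take 15.1 kcal/mol off its electronic reaction energy, give or take 2.0 kcal/mol. That margin comes from the steps counted, most of which lose a small molecule, and does not hold for every class: many steps that split a molecule take off about 18 kcal/mol. In this class by itself 107 steps are counted: a median correction of -14.3 kcal/mol, with four in five from -14.8 kcal/mol to -12.9 kcal/mol; this step's own correction lies inside that range. With the class known, take 14.3 kcal/mol off a further step's electronic reaction energy to get the one in free energy, with a margin of 1.4 kcal/mol, as far as that range reaches from the median; what the margin covers is the correction's spread, not the error of a reaction energy. This step by the coarser rule: -1.3 kcal/mol, against -0.4 kcal/mol from the calculation, a gap of 0.9 kcal/mol, inside that rule's margin of 2.0 kcal/mol. By the class's rule the estimate is 13.8 kcal/mol less 14.3 kcal/mol, or -0.5 kcal/mol: a gap of 0.1 kcal/mol to the computed -0.4 kcal/mol, inside that rule's margin of 1.4 kcal/mol; the nearer estimate is the class's. On the same geometries the more reliable ωB97M-V/def2-TZVP gives this step an electronic reaction energy of +7.6 kcal/mol.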